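The forecaster thought of a polar match on seeing `C1[C@H](CO[C@H](CO)[C@@H]1O)n1c[c:9]([CH:6]=[CH2:8])c([nH]c1=O)=O.C[C:5](C)C>>C[C:5](C)(C)[CH2:8][CH:6][c:9]1c([nH]c(=O)n(c1)[C@H]1CO[C@@H]([C@@H](C1)O)CO)=O`. The change drawn is an addition of a carbon radical at the unsubstituted end of a vinyl arene. What can be read off the drawing before anything else? C8 is the methylene end of the vinyl group and is double-bonded to C6, and C6 is attached to the ring carbon C9. C5 is the radical carbon and bears three methyl groups. C8-C5 is the new bond, C8-C6 drops to a single bond, and the product carries its unpaired electron on C6.

What has to be known about the partners? The forecaster reasoned that a strongly nucleophilic radical would meet a vinyl group on an electron-poor ring. Such a match should lower the barrier, since a partial shift of electrons from the radical to the alkene should stabilise the transition state. The three methyl groups on C5 would press on the vinyl hydrogens, but the forecaster judged that repulsion modest. The remote sugar-like ring should act only as a spectator.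

How long should the forming bond be? The forecaster expected a clearly exothermic step, with a sigma bond replacing a pi bond and a delocalised radical forming. It reasoned that the transition state should therefore be early, with a long forming bond. The forecaster thought the exothermicity and the methyl groups should stretch C8-C5 slightly further.

And what should set the height of the barrier? The forecaster expected an electronic rise above the weakly bound partners. It reasoned that the entropy loss should be reduced for partners already in contact, and that tightening the soft intermolecular modes should still add to the free energy.

Now the calculated structures. What does the new bond look like at the saddle point? The optimised structure shows C8-C5 at 2.32 Å at the saddle. The forecast of 2.37 Å for C8-C5 lay 0.05 Å too long. Then comes C8-C5 at 1.55 Å at the path's end.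

What of C8-C6 and C6-C9? The calculation shows C8-C6 of length 1.33 Å at the start of the path and C6-C9 at 1.46 Å at the path's start. Next stand C8-C6 at 1.35 Å at the saddle and C6-C9 at 1.46 Å at the transition state. The last pair is C8-C6 at 1.49 Å at the product end of the path and C6-C9 at 1.39 Å at the path's product end.

That leaves the energies, and the question of where they come from. A neural network potential named OrbMol v2 gave the geometries and energies. For these numbers, the measure is gas-phase free energy (1 atm, 298 K, Grimme's treatment of low modes), from the complex of both partners. What does the whole step come to? The two sides differ by a reaction energy that comes to -21.9 kcal/mol between the path's two minima. And how large is the barrier? The computation gives a barrier of 8.1 kcal/mol. The blind guess of 8.0 kcal/mol for the barrier came out 0.1 kcal/mol too low. The start is one located arrangement of the partners, in one conformer, which need not be the lowest. The potential imitates ωB97M-V with def2-TZVPD.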